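In `COc1cccc([C@@H:3]([CH:2]=[CH2:5])[O:8][C:6]#[N:9])c1>>COc1cccc(/[CH:3]=[CH:2]\[CH2:5][N:9]=[C:6]=[O:8])c1` you have one bond to make, N9-C5, and one bond to break, O8-C3. As drawn, from left to right, this step is a [3,3]-sigmatropic rearrangement of an allylic cyanate or thiocyanate to an isocyanate or isothiocyanate.

What are you looking at on the left? An allylic cyanate. Its carbon C3 is a stereocentre as drawn, and it carries four different things: one hydrogen, the oxygen O8, a vinyl group made of C2 and C5, and a benzene ring. That ring bears a methoxy group meta to C3. O8 links C3 to C6, and C6 is the cyano carbon, triply bonded to the terminal nitrogen N9.

And on the right? An isocyanate. N9 now sits on C5, which has become a methylene carbon, and N9, C6 and O8 form a chain with two double bonds, with O8 at its free end.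

What happens to the other bonds between these atoms? C2-C5 drops to a single bond. C3-C2 rises to a double bond, drawn with the benzene ring and C5 cis. C6-O8 rises to a double bond as well. N9-C6 is triple in the reactant and double in the product. C3 is no longer a stereocentre.

Now trace the skeleton. The three carbons C3, C2 and C5 stay linked in the same sequence. The cyanate unit leaves one end of that chain through O8 and arrives at the other end through N9.

Which groups stand at the reacting atoms? The benzene ring with its methoxy group is the one substituent there beyond hydrogen, and it stays on C3 in the same step. C2 carries one hydrogen. C5 carries two hydrogens on both sides of the reaction. C6, O8 and N9 bear no hydrogen at all.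

At the saddle point the reacting atoms form a ring of six atoms, running N9, C6, O8, C3, C2, C5 and closing through the forming N9-C5 bond.

How high is this step, and how far along its path does the saddle point stand?

At B3LYP-D3(BJ)/def2-SVP in the gas phase: electronic energies, counted from the minimum at the reactant end of the path; a bond's progress is the share made of its change in Wiberg bond order between the path's two ends. This step's barrier is 12.9 kcal/mol and its reaction energy -32.2 kcal/mol. The saddle point in numbers: N9-C5 2.60 Å (bond order 0.13) and O8-C3 2.05 Å (bond order 0.32). There the two forming and breaking bonds have come 36% of their way on the mean; in its class, 162 steps computed alike, the median is 38% and eight of ten lie between 34% and 41%: this step lies inside that span. Halved at the median of their reaction energies, -29.8 kcal/mol, these steps show a median of 36% at the saddle points of the more downhill half and of 40% in the other half: in this class the bonds have come less far at the saddle points of the more downhill steps; this step is of the more downhill half. Taken class by class, 87 classes computed alike: the classes' saddle points lie at a median of 27% in the third with the most downhill median reaction energies (-107.9 kcal/mol to -31.5 kcal/mol), 39% in the middle third, 51% in the third at the uphill end (-9.5 kcal/mol to +39.7 kcal/mol); this step's class, at -29.8 kcal/mol, belongs to the middle third; for related steps textbooks know this direction, the more downhill the earlier the saddle point, as the Hammond postulate. For steps of this kind the more reliable ωB97M-V/def2-TZVP puts the reaction energy about 6 kcal/mol higher than B3LYP-D3(BJ)/def2-SVP does, which would make it about -26 kcal/mol for this step. ωB97M-V/def2-TZVP also gives this step a barrier of 18.7 kcal/mol. At ωB97M-V/def2-TZVP the median reaction energy for this step's class would be about -24 kcal/mol in place of -29.8 kcal/mol.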